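Drawn as `[O:2]=[CH2:4].O=[CH:3]/[CH:7]=N\O>>O=[CH:3][O:2][CH2:4]/[CH:7]=N\O`, the first reaction starts from formaldehyde and from an aldehyde that bears an oxime group. Formaldehyde is a carbon, C4, with two hydrogens and a double bond to oxygen, O2. The oxime aldehyde is a chain of two carbons: the aldehyde carbon C3 holds a hydrogen and a carbonyl oxygen, and it is joined directly to C7, the oxime carbon, which holds a hydrogen and a double bond to a nitrogen that carries a hydroxyl group. Next stands `[H]/[N:10]=[C:6](C)/[C:14](C)=[CH:5]/O.C[CH3:8]>>C/[C:6]([NH2:10])=[C:14](\C)[CH:5](O)[CH2:8]C`, the second reaction, which starts from an open chain of four atoms and from ethane. The chain runs N10, C6, C14, C5, with a double bond between N10 and C6, a single bond between C6 and C14, and a double bond between C14 and C5. N10 holds a hydrogen, and that end of the chain is an imine. C6 and C14 each carry a methyl group. C5 carries a hydrogen and a hydroxyl group, and that end of the chain is an enol. Ethane enters through one of its carbons, C8, and through H8, one of the hydrogens on C8.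

In the oxime aldehyde, C3-C7 breaks and the two carbons part. C3 then binds the formaldehyde oxygen: C3-O2 forms. C7 binds the formaldehyde carbon: C4-C7 forms in the same step. C4-O2 drops to a single bond. The formaldehyde unit is thus inserted between the two carbons, with O2 bonded to C3 and C4 bonded to C7. The end structure is a formate ester: C3 keeps its hydrogen and its carbonyl oxygen and now carries O2, O2 is bonded to the methylene C4, and C4 holds the oxime carbon C7. What is new at the end is the ester linkage; what is gone is the carbonyl group of formaldehyde. The oxime group is the same at the end as at the start, and every hydrogen stays on its atom. The reacting atoms C3, C7, C4 and O2 form a ring of four atoms at the transition state.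

Ethane parts with H8: C8-H8 breaks. H8 goes to the nitrogen: N10-H8 forms. C8 binds the enol end of the chain: C5-C8 forms in the same step. Along the chain the double bonds shift: C6-N10 drops to a single bond, C5-C14 drops to a single bond, and C14-C6 rises to a double bond. At the end N10 is an amino group on C6, C6 and C14 share the double bond and keep their methyl groups, and C5 carries a hydrogen, the hydroxyl group and the ethyl group built from ethane. The imine and the enol are gone; an enamine and a secondary alcohol stand in their place. The reacting atoms C5, C14, C6, N10, H8 and C8 form a ring of six atoms at the transition state.

Each reaction makes one new carbon-carbon bond. The first reaction breaks a carbon-carbon bond and forms a carbon-oxygen bond; the second reaction breaks a bond from carbon to hydrogen and forms a bond from nitrogen to hydrogen. Each starting structure of the first reaction holds a carbonyl group, whereas ethane holds neither oxygen nor nitrogen. Side by side, one or more of the bonds that form or break in the second reaction end at a hydrogen atom, in the first reaction none does; both start from two molecules and end as one; the two are paired because their electronic barriers lie within 5.0 kcal/mol, their heavy atoms within three, they share no molecule and are not of one class. In the first reaction hydrogen sits on the formaldehyde carbon, the aldehyde carbon, the oxime carbon and the oxime oxygen. In the second reaction hydrogen sits on N10, on C5, on the hydroxyl oxygen, on the two methyl groups and on both carbons of ethane.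

All barriers here stand at ωB97M-V/def2-TZVP on geometries from B3LYP-D3(BJ)/def2-SVP in the gas phase; each barrier is counted from the separated molecules. A frequency calculation at B3LYP-D3(BJ)/def2-SVP gives the zero-point and thermal terms; the temperature is 298.15 K. The first reaction's barrier in kcal/mol: electronic energy 48.9; with zero-point energy 50.6; enthalpy 49.3; free energy (harmonic, 1 atm) 62.1; free energy (low modes after Grimme, 1 M) 60.3. From electronic energy to free energy, the second reaction's barrier in kcal/mol reads 48.0 (electronic energy), 46.5 (zero-point energy added), 45.8 (enthalpy), 57.5 (free energy, harmonic, 1 atm), 55.7 (free energy, low modes after Grimme, 1 M). From 1 atm to 1 M both free-energy barriers fall by 1.9 kcal/mol at 298.15 K (RT ln 24.46): in each reaction two molecules become one saddle point. What is left of the last step once the standard state is set aside, about 0.0 in the first reaction and about +0.2 kcal/mol in the second, is the low modes' treatment after Grimme.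

The two barriers, within 1.0 kcal/mol of each other in electronic energy, lie 4.6 kcal/mol apart in free energy (low modes after Grimme, 1 M), the first reaction's the higher. Step by step, the first reaction's barrier less the second's changes by +3.2 with zero-point energy, by -0.6 on the way to enthalpy, by +1.1 on the way to free energy and by 0.0 kcal/mol in the last step: together +3.7 kcal/mol, from +0.9 kcal/mol in electronic energy to +4.6 kcal/mol in free energy (low modes after Grimme, 1 M); a plus raises the first reaction's barrier against the second's. Of the four steps zero-point energy moves the gap most; in 57 of every 100 pairs of this kind (a hydrogen at the changing bonds in one reaction alone; both from two molecules to one) chosen as this one is, computed alike, in which one step leads at all, the same step leads; zero-point energy and the step to enthalpy pull against each other. Zero-point energy shifts the second reaction's barrier by -1.5 and the first reaction's by +1.7 kcal/mol; the lower of the two steps is the second reaction's. C8-H8 sits in the ethane of the second reaction, between the carbon that bonds to C5 and the hydrogen that goes over to N10. The drawings show five bonds to hydrogen at the start of the first reaction and fifteen at the start of the second. Above 2,500 cm-1 the first reaction has five modes in the two separate molecules and five at the saddle point, the second fifteen and fourteen; in both the first count equals the number of bonds to hydrogen atoms; C8-H8, the one bond to hydrogen that breaks in the second reaction, stands beside one such mode that is missing at its saddle point; the first reaction has no bond to hydrogen that breaks and keeps every such mode. Of the two zero-point steps the modes above 2,500 cm-1 give +0.2 in the first reaction and -4.6 kcal/mol in the second, the lower in the second reaction; all other modes together give +1.5 in the first and +3.1 kcal/mol in the second. As in 67 of 100 pairs of this kind, the reaction with a hydrogen among the atoms whose bonds form or break has the lower zero-point step; this share is counted over all pairs of the kind, and asks only which zero-point step is the lower. Stretches of bonds to hydrogen make up the modes above 2,500 cm-1; the second reaction's saddle point has one such stretch fewer than the two separate molecules, that of the bond to hydrogen that breaks, and that stretch's zero-point energy comes off the barrier; the modes above 2,500 cm-1 put 4.8 kcal/mol between the two zero-point steps, and all other modes together close 1.6 kcal/mol of that gap again.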